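`C[c:4]1[n:5][c:3](C)[nH:8][c:2]1O`

The bond C3-C4 forms and the bond N8-C3 breaks: these are the two changes that turn `C[c:4]1[n:5][c:3](C)[nH:8][c:2]1O` into `[H]/[N:8]=[C:2](\O)[C:4]1(C)[N:5]=[C:3]1C`. In the reactant, a five-membered ring is drawn through C4, N5, C3, N8 and C2; C3 and C4 each carry a methyl group, C2 carries the hydroxyl group, and N8 carries a hydrogen atom. C3 and C4 are both attached to N5, so joining them closes a three-membered ring of C3, C4 and N5. Once N8 is released from C3, it stays attached to C2 alone, outside the new ring. In the drawn product N8-C2 rises to a double bond, while C2-C4 drops to a single bond and links the small ring to the carbon that bears the hydroxyl group. Within the small ring, C4-N5 drops to a single bond and C3-N5 rises to a double bond. C4 ends with four single bonds: to its methyl group, to C2, to C3 and to N5.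

How high is the saddle point of this step above the reactant minimum, and where does the product minimum lie? How does each number depend on the level at which the energy is evaluated? A convention comes before the energies: the level is B3LYP-D3(BJ)/def2-SVP in the gas phase and the energies are given in electronic energy, unless something else is named; a barrier is counted from the minimum at the reactant end of the path. At the geometry's own level the step has a 93.2 kcal/mol barrier in electronic energy above the minimum at the reactant end of the path at B3LYP-D3(BJ)/def2-SVP in the gas phase. The two ends of the path are separated by a reaction energy of 44.7 kcal/mol in electronic energy between the minima at the two ends of the path at B3LYP-D3(BJ)/def2-SVP in the gas phase. The next level in line yields a 93.5 kcal/mol barrier in electronic energy above the minimum at the reactant end of the path at B3LYP/def2-SVP//B3LYP-D3(BJ)/def2-SVP in the gas phase. As for the shift, going from B3LYP-D3(BJ)/def2-SVP to B3LYP/def2-SVP//B3LYP-D3(BJ)/def2-SVP, in electronic energy in the gas phase, moves the barrier, counted from the minimum at the reactant end of the path, by 0.3 kcal/mol, which counts as about the same. The same single points lead to a reaction energy of 45.0 kcal/mol in electronic energy between the minima at the two ends of the path at B3LYP/def2-SVP//B3LYP-D3(BJ)/def2-SVP in the gas phase. The remaining level assigns the step a 91.6 kcal/mol barrier in electronic energy above the minimum at the reactant end of the path at M06-2X/def2-TZVP//B3LYP-D3(BJ)/def2-SVP in the gas phase. Here, going from B3LYP-D3(BJ)/def2-SVP to M06-2X/def2-TZVP//B3LYP-D3(BJ)/def2-SVP, in electronic energy in the gas phase, lowers the barrier, counted from the minimum at the reactant end of the path, by 1.7 kcal/mol. The product side is then described by a reaction energy of 40.5 kcal/mol in electronic energy between the minima at the two ends of the path at M06-2X/def2-TZVP//B3LYP-D3(BJ)/def2-SVP in the gas phase.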